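I start with the two molecules as drawn. One is `C/[N+:2]([CH2-:7])=[CH:8]\[C:4](C)=O`. Its nitrogen N2 carries a formal positive charge and a methyl group. On one side of N2 sits C7, a methylene end with a formal negative charge. On the other side sits C8, drawn with a double bond to N2, bearing one hydrogen and the acetyl carbon C4. The other molecule is `C[C:1]#[C:5]Br`. It has a triple bond between C1 and C5. C1 bears a methyl group. C5 bears the bromine.

Now the product, `C[N:2]1[CH2:7][C:1](C)=[C:5](Br)[C@H:8]1[C:4](C)=O`. I trace the ring: N2, C7, C1, C5, C8, back to N2. That is a five-membered ring. Two bonds are new. C8-C5 forms, which joins the carbon next to the acetyl group to the carbon with the bromine. C7-C1 forms, which joins the methylene end to the carbon with the methyl group. The triple bond C5-C1 ends as the double bond of the ring, and the double bond N2-C8 drops to a single bond. The acetyl group stays on C8, now a stereocentre.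

My questions are these. Does the path run through an intermediate? Where on it does the transition state lie? How do the two new bonds stand at that point, one against the other? How high is the climb?

I need conventions in place. For the bonds, bond orders are Wiberg bond orders in the IAO basis. For the energies, the level is B3LYP-D3(BJ)/def2-SVP in the gas phase and the energies are given in electronic energy, unless something else is named; a barrier is counted from the complex of the two partners.

I take the outline of the path. In the calculation, the path runs in one stage. That leaves a single saddle point to find, and in it the acetyl carbonyl group is s-cis to the N2-C8 double bond.

I walk from the reactant end and stop at the top. I look at both gaps, C8 to C5 and C7 to C1, and at the energy. At that stop, 28% into the stretch of the path in which the bonds change, the electronic energy at B3LYP-D3(BJ)/def2-SVP in the gas phase stands at 7.9 kcal/mol above the complex of the two partners; C8-C5 is 2.56 Å long (bond order 0.18), C7-C1 is 2.40 Å long (0.22). As for the position, judged by how far the bond changes have come, the transition state is early. On the two gaps against each other, at the transition state, C7-C1 and C8-C5 are about equally far along.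

Now the height itself. The path's own level yields a barrier in electronic energy above the complex of the two partners at B3LYP-D3(BJ)/def2-SVP in the gas phase that comes to 7.9 kcal/mol. On the same geometry, the second level yields a barrier in electronic energy above the complex of the two partners at ωB97M-V/def2-TZVP//B3LYP-D3(BJ)/def2-SVP in the gas phase that comes to 9.8 kcal/mol.

I go on past the top to the product end. What to look at next is the closed ring: the same two contacts, and where the energy stands against the complex. Near the end, 98% into the stretch of the path in which the bonds change, the electronic energy at B3LYP-D3(BJ)/def2-SVP in the gas phase stands at 48.8 kcal/mol below the complex of the two partners; C8-C5 is 1.64 Å long (bond order 0.92), C7-C1 is 1.55 Å long (0.96).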